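I start with what is drawn. The diene is `[CH2:4]=[CH:5][C:6](=[CH2:8])F`. Its fluorine sits on C6, an inner carbon; C4 and C8 are the two methylene ends. The other molecule is `O=C/[CH:1]=[CH:9]/Cl`. Its aldehyde group hangs on C1 and its chlorine on C9. Two bonds form, C4-C1 and C8-C9. C4-C5 drops to a single bond, C6-C8 drops to a single bond, C1-C9 drops to a single bond, and C5-C6 rises to a double bond. The product `O=C[C@@H]1CC=C(F)C[C@H]1Cl` is a six-membered ring. The reacting atoms form a ring of six atoms at the saddle point, endo, with the diene s-cis.

How high, and how far down? The forecaster reasoned that the aldehyde group next to the double bond makes that partner a better acceptor. It thought that the fluorine perturbs the diene only mildly. The chlorine was thought to add some hindrance at C9. From this one would expect a barrier in the usual range for an acceptor-bearing alkene meeting a lightly substituted diene. The forecaster argued that two pi bonds are traded for two sigma bonds, so the reaction should release a good deal of energy.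

Now I need a convention: what follows is electronic energy at ωB97M-V/def2-TZVP on geometries from B3LYP-D3(BJ)/def2-SVP in the gas phase wherever nothing else is named, with each barrier counted from the separated molecules. I commit to that one. For this saddle point the calculation gives a barrier in electronic energy above the separated molecules at ωB97M-V/def2-TZVP//B3LYP-D3(BJ)/def2-SVP in the gas phase that comes to 19.1 kcal/mol. On the height: the blind forecast of 19.5 kcal/mol for the barrier in electronic energy above the separated molecules at ωB97M-V/def2-TZVP//B3LYP-D3(BJ)/def2-SVP in the gas phase lies 0.4 kcal/mol over the calculated value and counts as a hit. The product side comes next, with a reaction energy in electronic energy between the separate, relaxed molecules of the two sides at ωB97M-V/def2-TZVP//B3LYP-D3(BJ)/def2-SVP in the gas phase that comes to -47.4 kcal/mol. The blind forecast of -37.0 kcal/mol for the reaction energy in electronic energy between the separate, relaxed molecules of the two sides at ωB97M-V/def2-TZVP//B3LYP-D3(BJ)/def2-SVP in the gas phase lies 10.4 kcal/mol over the calculated value.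

Same saddle point, other kinds of energy. I go one by one. With zero-point energy, going from electronic energy to electronic energy with zero-point energy at B3LYP-D3(BJ)/def2-SVP in the gas phase raises the barrier, counted from the separated molecules, by 1.7 kcal/mol. For the enthalpy I find a barrier in enthalpy above the separated molecules at ωB97M-V/def2-TZVP//B3LYP-D3(BJ)/def2-SVP in the gas phase that comes to 19.9 kcal/mol. The free energy is the next stop, and there I get a barrier in free energy (harmonic, 1 atm) above the separated molecules at ωB97M-V/def2-TZVP//B3LYP-D3(BJ)/def2-SVP in the gas phase that comes to 34.0 kcal/mol. Treating the low modes after Grimme leaves me with a barrier in free energy (low modes after Grimme, 1 atm) above the separated molecules at ωB97M-V/def2-TZVP//B3LYP-D3(BJ)/def2-SVP in the gas phase that comes to 34.4 kcal/mol. The standard state is the reference concentration or pressure at which each species is counted, and for dissolved species the custom is one mole per litre. With that state the harmonic value is a barrier in free energy (harmonic, 1 M) above the separated molecules at ωB97M-V/def2-TZVP//B3LYP-D3(BJ)/def2-SVP in the gas phase that comes to 32.1 kcal/mol.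

Last question: from where do I count? With the other starting point I read a barrier in electronic energy above the complex of the two partners at ωB97M-V/def2-TZVP//B3LYP-D3(BJ)/def2-SVP in the gas phase that comes to 19.0 kcal/mol. In free energy the same zero yields a barrier in free energy (harmonic, 1 atm) above the complex of the two partners at ωB97M-V/def2-TZVP//B3LYP-D3(BJ)/def2-SVP in the gas phase that comes to 23.3 kcal/mol.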